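`C[C:4]1=[CH:6][CH:9]=[C:5](c2ccncc2)[CH2:10][S:8](=O)(=O)[CH2:1]1`

Let us start at the board with what sits around the sulfur. S8 carries two oxygens and is flanked by two methylene carbons, C1 and C10. C1 is joined to C4, and C4 carries a methyl group. C10 is joined to C5, and C5 carries a pyridine ring. Between C4 and C5 stand C6 and C9, with the drawn double bonds at C6-C4 and C5-C9. The ring as drawn has seven atoms.

We write the step out in full: `C[C:4]1=[CH:6][CH:9]=[C:5](c2ccncc2)[CH2:10][S:8](=O)(=O)[CH2:1]1>>C[C:4](/[CH:6]=[CH:9]\[C:5](c1ccncc1)=[CH2:10])=[CH2:1].O=[S:8]=O`.

As drawn, from left to right, this step is a cheletropic loss of sulfur dioxide from a 2,7-dihydrothiepine 1,1-dioxide to a hexa-1,3,5-triene whose middle double bond is cis along the chain.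

Two bonds break, C10-S8 and C1-S8. C4-C1, C10-C5 and C9-C6 each rise to a double bond, and C5-C9 and C6-C4 each drop to a single bond.

What would one expect from these structures alone? The forecaster judged that the two bonds to S8 would differ. The forecaster mistakenly took radical or allylic character at C10 and C5 to spread into the pyridine ring as well as the dienyl system (from C10 it reaches C9 and C4, but not C5 or the pyridine ring on it), and so reasoned that C10-S8 should loosen first. C1-S8 should lag behind and still break in the same continuous motion. The forecaster expected a single stage with no intermediate. The forecaster expected the pull toward a conjugated triene to keep the barrier in check. The transition state should be central because the carbon-sulfur bonds would have to stretch before the diene could begin to resemble the triene.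

Now we turn to the calculation. The level is B3LYP-D3(BJ)/def2-SVP in the gas phase and the energies are given in electronic energy, unless something else is named; a barrier is counted from the minimum at the reactant end of the path. The bond orders are of Wiberg's kind, in the IAO basis and the charges are IAO charges.

Our eyes go to C10-S8 and C1-S8: at 1% of the stretch of the path in which the bonds change the electronic energy at B3LYP-D3(BJ)/def2-SVP in the gas phase is 5.9 kcal/mol above the minimum at the reactant end of the path, with C10-S8 at 1.84 Å (bond order 0.72), C1-S8 at 1.93 Å (0.67).

Do C10-S8 and C1-S8 change together, or one after the other? C1-S8 reaches half of its change at 35% of the stretch of the path in which the bonds change, and C10-S8 reaches half of its change at 51% of that stretch. The blind forecast that C10-S8 would change before C1-S8 along the path does not hold: along the path C10-S8 lags behind C1-S8.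

We stay with S8 and its two carbons, C1 and C10: at 50% of the stretch of the path in which the bonds change the electronic energy at B3LYP-D3(BJ)/def2-SVP in the gas phase is 23.4 kcal/mol above the minimum at the reactant end of the path, with C10-S8 at 2.18 Å (bond order 0.39), C1-S8 at 2.52 Å (0.20).

The point at 50% of that stretch is not the path's end: its energy stands 7.8 kcal/mol above the minimum at the product end of the path. The step as a whole carries a reaction energy of 15.6 kcal/mol in electronic energy between the minima at the two ends of the path at B3LYP-D3(BJ)/def2-SVP in the gas phase.

Where does the transition state lie? The transition state lies at 52% of the stretch of the path in which the bonds change. Of the two bonds to S8, at the transition state, C1-S8 is further along than C10-S8. The blind forecast that the transition state would be central does not hold: the two breaking bonds have made 64% of their change in bond order at the transition state, on average: by that measure (under 40% early, over 60% late) it is late; where it lies on the way, in per cent of the stretch, is another measure.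

How high is the climb? The calculation gives a barrier of 39.6 kcal/mol in electronic energy above the minimum at the reactant end of the path at ωB97M-V/def2-TZVP//B3LYP-D3(BJ)/def2-SVP in the gas phase. Beside it stands a barrier of 23.4 kcal/mol in electronic energy above the minimum at the reactant end of the path at B3LYP-D3(BJ)/def2-SVP in the gas phase. The blind forecast of 30.0 kcal/mol for the barrier in electronic energy above the minimum at the reactant end of the path at B3LYP-D3(BJ)/def2-SVP in the gas phase came out 6.6 kcal/mol too high.

The blind forecast that the path would run in one stage holds: the path runs in one stage. With the geometries unchanged, a better level, ωB97M-V/def2-TZVP, gives this step a reaction energy of +23.7 kcal/mol.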